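The diene `C/[CH:8]=[CH:1]/[CH:4]=[CH:9]/C#N` carries a methyl group on C8 and a cyano group on C9, with C1 and C4 between them. The alkene `N#C/[CH:7]=[CH:5]/Cl` has a cyano group on C7 and a chlorine on C5. The product `C[C@@H]1C=C[C@H](C#N)[C@@H](C#N)[C@@H]1Cl` is a six-membered ring that bears all four groups on neighbouring carbons.

Which bonds must change? C8-C5 forms and C9-C7 forms. C8-C1, C4-C9 and C5-C7 each drop to a single bond, while C1-C4 rises to a double bond. At the saddle point the reacting atoms make a ring of six atoms, in the exo shape.

How high should the climb be? The forecaster reasoned that cyano groups on both molecules leave both short of electrons, so that the polarity matching which speeds such additions would be weak. It expected the barrier to lie on the high side for an addition of this type. For the reaction energy, the forecaster argued that turning two pi bonds into two sigma bonds should release much energy, and it expected lost conjugation of the cyano groups to take some of that back.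

A convention is needed before any energy: what follows is electronic energy at ωB97M-V/def2-TZVP on geometries from B3LYP-D3(BJ)/def2-SVP in the gas phase wherever nothing else is named, with each barrier counted from the separated molecules. For the saddle point the calculation gives a 21.8 kcal/mol barrier in electronic energy above the separated molecules at ωB97M-V/def2-TZVP//B3LYP-D3(BJ)/def2-SVP in the gas phase. On the height of the climb, the blind forecast of 22.0 kcal/mol for the barrier in electronic energy above the separated molecules at ωB97M-V/def2-TZVP//B3LYP-D3(BJ)/def2-SVP in the gas phase came out 0.2 kcal/mol too high, which counts as a hit. The product side shows a reaction energy in electronic energy between the separate, relaxed molecules of the two sides at ωB97M-V/def2-TZVP//B3LYP-D3(BJ)/def2-SVP in the gas phase that comes to -39.4 kcal/mol. The blind forecast of -32.0 kcal/mol for the reaction energy in electronic energy between the separate, relaxed molecules of the two sides at ωB97M-V/def2-TZVP//B3LYP-D3(BJ)/def2-SVP in the gas phase came out 7.4 kcal/mol too high.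

What does the kind of energy do to the same saddle point? As a first step, going from electronic energy to electronic energy with zero-point energy at B3LYP-D3(BJ)/def2-SVP in the gas phase raises the barrier, counted from the separated molecules, by 1.6 kcal/mol. The enthalpy of activation is the difference in enthalpy between the saddle point and the starting molecules, thermal terms included. Here going from electronic energy to enthalpy at B3LYP-D3(BJ)/def2-SVP in the gas phase moves the barrier, counted from the separated molecules, by 0.8 kcal/mol, which counts as about the same. With the free energy, going from electronic energy to free energy (harmonic, 1 atm) at B3LYP-D3(BJ)/def2-SVP in the gas phase raises the barrier, counted from the separated molecules, by 15.0 kcal/mol. Treating the low modes after Grimme and changing the standard state leaves a 35.4 kcal/mol barrier in free energy (low modes after Grimme, 1 M) above the separated molecules at ωB97M-V/def2-TZVP//B3LYP-D3(BJ)/def2-SVP in the gas phase.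

What do other levels make of the same geometries? In the comparison, keeping the structures of the saddle point and of the minima on both sides as B3LYP-D3(BJ)/def2-SVP gave them, the barrier in electronic energy above the separated molecules in the gas phase is 15.6 kcal/mol at B3LYP-D3(BJ)/def2-SVP, 17.0 kcal/mol at PBE0-D3(BJ)/def2-TZVP, 21.3 kcal/mol at ωB97X-D/6-311+G(d,p) and 21.8 kcal/mol at ωB97M-V/def2-TZVP.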